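Student: What happens to the atoms when this azide meets this alkene?

Tutor: Look at the drawing, `N#CC[N:9]=[N+:8]=[N-:4].C[C:3](C#N)=[CH2:1]>>C[C@:3]1(C#N)[N:9](CC#N)[N:8]=[N:4][CH2:1]1`, and at what stands on each reacting atom. On the left, the azide is a chain of three nitrogens, N9, N8 and N4, and N9 carries a cyanomethyl group, a methylene bearing a cyano group. The alkene has its double bond between C3 and C1: C3 carries a methyl group and a cyano group, and C1 is a methylene end with two hydrogens.

The step drawn here, read from left to right, is a 1,3-dipolar cycloaddition of an azide to an alkene.

In the azide, N8 is drawn with a positive charge and N4 with a negative one. On the right stands one neutral molecule, a five-membered ring made of C3, N9, N8, N4 and C1. Two bonds are new. N9-C3 forms between the nitrogen with the cyanomethyl group and the carbon with the methyl and cyano groups. N4-C1 forms between the end nitrogen and the methylene end. No bond is gone altogether: C3-C1 drops to a single bond, and N9-N8 drops to a single bond. The double bond of the ring lies between N8 and N4. C3 now has four different neighbours and is drawn with one defined configuration.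

Each reaction energy is taken between the separate, relaxed molecules of the two sides; both levels are run on one set of geometries, from B3LYP-D3(BJ)/def2-SVP; all energies are electronic energies in the gas phase. For this step the calculation gives a reaction energy of -17.2 kcal/mol at B3LYP/def2-SVP and of -24.8 kcal/mol at B3LYP-D3(BJ)/def2-SVP: the reaction energy shifts by -7.6 kcal/mol. Over 636 counted steps of this class, the median shift is -7.5 kcal/mol and eight of ten fall between -9.2 kcal/mol and -6.0 kcal/mol; among those counted, this step lies inside that span. For a further step in this class, the estimate of the reaction energy at B3LYP-D3(BJ)/def2-SVP is the value at B3LYP/def2-SVP less 7.5 kcal/mol, allowing 1.7 kcal/mol, that span's farthest reach from its median; the margin is on the shift between the two levels alone, not on how accurate either level is. On this step: -17.2 kcal/mol less 7.5 kcal/mol gives -24.7 kcal/mol, where B3LYP-D3(BJ)/def2-SVP gives -24.8 kcal/mol; the difference, 0.1 kcal/mol, is inside the margin.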